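`C[C:1]1(C)[C:5](=O)[O:7][C@@H:9]1c1ccoc1>>C[C:1](C)=[CH:9]c1ccoc1.O=[C:5]=[O:7]`

`C[C:1]1(C)[C:5](=O)[O:7][C@H:9]1C(F)(F)F>>C[C:1](C)=[CH:9]C(F)(F)F.O=[C:5]=[O:7]`

Read from left to right, both reactions drawn here are of one class: each is a loss of carbon dioxide from a beta-lactone ([2+2] cycloreversion to an alkene).

Both reactions start from the same four-membered ring, made up of C1, C5, O7 and C9 in that order around the ring. C1 carries two methyl groups, C5 is the carbonyl carbon of the lactone and holds an oxygen outside the ring, O7 is the ring oxygen, and C9 carries one hydrogen. In each member two ring bonds break, C1-C5 and C9-O7, and the ring opens into two separate molecules. C1-C9 rises to a double bond. O7-C5 rises to a double bond, and C5 then stands between two doubly bonded oxygen atoms, as the carbon of carbon dioxide. The remaining fragment is an alkene whose C1 end holds the two methyl groups and whose C9 end holds the hydrogen and one further group. That further group is the one change in the drawing, and it sits directly on C9, a ring atom that loses its bond to O7. In the 3-furyl member it is a furan ring, five-membered with one oxygen, attached through a ring carbon; in the trifluoromethyl member it is a carbon bearing three fluorine atoms.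

Electronic energy and the level B3LYP-D3(BJ)/def2-SVP apply to every barrier here; the two barriers have the same kind of zero: the reactant at its lowest located minimum; one set of geometries, from the gas phase, serves both media; no lower barrier is named where the two lie within 1.0 kcal/mol. In the gas phase, the 3-furyl member has a barrier of 32.6 kcal/mol and the trifluoromethyl member one of 44.1 kcal/mol; the 3-furyl member's is the lower by 11.5 kcal/mol. The 3-furyl member's barrier stands at 26.3 kcal/mol and the trifluoromethyl member's at 43.6 kcal/mol in a conductor-like polarizable continuum model of acetonitrile; the 3-furyl member's is the lower by 17.3 kcal/mol. With the change of medium the 3-furyl member's barrier moves by -6.3 kcal/mol and the trifluoromethyl member's by -0.5 kcal/mol; the gap between the two, counted as the trifluoromethyl member's barrier less the 3-furyl member's, changes from +11.5 kcal/mol to +17.3 kcal/mol, by 5.8 kcal/mol. Taking the counted pairs of the class together, 196 pairs of 106 reactions, by size, the median move is 4.3 kcal/mol for a barrier and 1.4 kcal/mol for a gap, and eight gaps of ten move by 3.1 kcal/mol or less; among the 151 pairs with a called gap in the gas phase the order is the same in the conductor-like model of acetonitrile for 140, the other way round for none and too close to call for 11; the count takes in this pair too. Where a further pair of the class comes in, the gap in the gas phase stands for the gap in the conductor-like model of acetonitrile, give or take 3.1 kcal/mol in eight cases of ten; the barriers themselves move at least twice as far: 4.3 kcal/mol in the median against 1.4 kcal/mol; the 3.1 kcal/mol comes from the spread of the gaps' moves and says nothing of the error of the continuum model. This pair's gap moves by 5.8 kcal/mol, beyond the allowance of 3.1 kcal/mol; the pair's order holds: the 3-furyl member has the lower barrier in the gas phase and in the conductor-like model of acetonitrile.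

How often such an estimate holds was counted on some computed cases of the class; for further cases it may hold less often.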